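`C[N:1]=[C:8]=[N:10]C.COc1cccc([C:3](=[O:7])[OH:6])c1`

Two bonds have to be made, N1-H6 and C8-O7, and one has to be broken, O6-H6. The step as drawn is `C[N:1]=[C:8]=[N:10]C.COc1cccc([C:3](=[O:7])[OH:6])c1>>COc1cccc([C:3]([O:7]/[C:8]([NH:1]C)=[N:10]\C)=[O:6])c1`. The step drawn here, read from left to right, is an addition of a carboxylic acid to a carbodiimide over a ring of six, giving the O-acylisourea.

On the left stand two molecules. In the carbodiimide the central carbon C8 carries N1 and N10, each of which bears a methyl group. In the acid the carboxyl carbon C3 carries O7 as its carbonyl oxygen and O6 as its hydroxyl oxygen, with H6 on O6, and the ring carries a methoxy group meta to C3.

On the right the former H6 stands on N1, O7 is joined to C8, and C3 keeps both oxygen atoms. C3-O6 rises to a double bond, O7-C3 drops to a single bond, and N1-C8 drops to a single bond. N10 keeps its methyl group and stays on C8, and N1 keeps its methyl group as well. The methoxy group and the ring stand unchanged on both sides of the drawing.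

Energies and bond orders come next, and their terms need fixing. Barriers are counted from the complex of the two partners; unless something else is named they are given in electronic energy, in the gas phase, at B3LYP-D3(BJ)/def2-SVP. The charges are IAO charges and the bond orders are of Wiberg's kind, in the IAO basis. Start with H6 and its two neighbours N1 and O6, and with the pair C8 and O7. At 2% of the stretch of the path in which the bonds change the electronic energy at B3LYP-D3(BJ)/def2-SVP in the gas phase is 5.2 kcal/mol above the complex of the two partners, with N1-H6 at 1.64 Å (bond order 0.18), C8-O7 at 2.44 Å (0.04), O6-H6 at 1.01 Å (0.67).

Where on this path does the transition state lie? The transition state lies at 33% of the stretch of the path in which the bonds change.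

How high does it stand? The calculation gives a barrier of 14.9 kcal/mol in electronic energy above the complex of the two partners at B3LYP-D3(BJ)/def2-SVP in the gas phase. Beside that value stands a barrier of 16.7 kcal/mol in electronic energy above the complex of the two partners at ωB97M-V/def2-TZVP//B3LYP-D3(BJ)/def2-SVP in the gas phase.

How do the three drawn bonds stand at that saddle point, with N1-H6 and O6-H6 on the hydrogen and C8-O7 on the carbon? O6-H6 and N1-H6 are about equally far along at the transition state. At the transition state, C8-O7 is less advanced than N1-H6, and at the transition state, C8-O7 is less advanced than O6-H6.

How far has the whole change come at the transition state? Judged by how far the bond changes have come at the transition state, 49% on average (under 40% early, over 60% late), the transition state is central; the per cent of the stretch says where it lies on the way, which is another measure.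

Do the bonds change together or one after the other? Along the path C8-O7 lags behind N1-H6, and along the path C8-O7 lags behind O6-H6. The two bonds on H6, O6-H6 and N1-H6, ask for their own look. Along the path O6-H6 and N1-H6 change together.

Where along the stretch does each bond reach its midpoint? N1-H6 is half changed at 30% of the stretch of the path in which the bonds change, O6-H6 is half changed at 30% of that stretch, and C8-O7 is half changed at 50% of that stretch. The path has a single stage.

Now return to the same atoms: H6 with N1 and O6, and C8 with O7. At 76% of the stretch of the path in which the bonds change the electronic energy at B3LYP-D3(BJ)/def2-SVP in the gas phase is 4.3 kcal/mol above the complex of the two partners, with N1-H6 at 1.02 Å (bond order 0.79), C8-O7 at 1.53 Å (0.79), O6-H6 at 1.66 Å (0.10). The point at 76% of that stretch is not the path's end: its energy stands 11.1 kcal/mol above the minimum at the product end of the path. The step has a reaction energy in electronic energy between the minima at the two ends of the path at B3LYP-D3(BJ)/def2-SVP in the gas phase that comes to -6.8 kcal/mol.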